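What is the barrier of the step `[H]/N=N\N=[C:2]=[O:5].[H][H]>>[H]/N=N\N=[CH:2]\[OH:5]` at two levels of theory, where does it stand among the steps of its class, and what is to be allowed for on a next step of that class?

The bonds to be made are C2-Ha and O5-Hb, the bond to be broken is Hb-Ha, and C2-O5 drops to a single bond. A class means here the same pattern of bonds that form, break or change their order, between the same elements; its members are steps of two public data sets, computed anew.

One reactant is an open chain of five heavy atoms: three nitrogen atoms, then C2, then O5. The nitrogen at the free end carries the one hydrogen atom of the chain and is double-bonded to the middle nitrogen. The middle nitrogen is singly bonded to the third, and the third is double-bonded to C2. C2 has two double bonds, one to that third nitrogen and one to O5, and it bears no hydrogen. O5 is a terminal oxygen, bonded to C2 alone. The other reactant is a hydrogen molecule, in which Ha and Hb are bonded to each other and to nothing else. Neither reactant carries a formal charge, and neither contains a ring as drawn.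

The step adds the two atoms of the hydrogen molecule across C2-O5, with Ha going to C2 and Hb going to O5. At the saddle point the reacting atoms C2, O5, Hb and Ha form a ring of four atoms. The three nitrogen atoms, the hydrogen on the end nitrogen and the double bond from the third nitrogen to C2 are drawn alike on both sides. In the product C2 bears Ha, and O5 bears Hb as a hydroxyl group.

Both barriers are electronic energies in the gas phase, counted from the separated molecules, on geometries from B3LYP-D3(BJ)/def2-SVP. From B3LYP/def2-SVP to B3LYP-D3(BJ)/def2-SVP this step's barrier goes from 64.7 kcal/mol to 63.5 kcal/mol: by -1.2 kcal/mol. Of its class 44 steps are computed alike: for them that move has a median of -2.2 kcal/mol, and eight of ten lie between -2.7 kcal/mol and -1.7 kcal/mol: this step lies over the upper end of that span. The barrier at B3LYP/def2-SVP with the class's median added came within 0.5 kcal/mol of the barrier at B3LYP-D3(BJ)/def2-SVP in eight of ten or more of these steps: allow for as much on a next step of the class. This step's own sum, 62.5 kcal/mol, misses its barrier at B3LYP-D3(BJ)/def2-SVP by 1.0 kcal/mol: more than the allowance; without the median added the miss is 1.2 kcal/mol; this step is itself among the 44 steps counted.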